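On seeing `C1Cc2cc(C(=O)/[CH:9]=[CH:6]/C(OC)=O)ccc2O1.[cH:3]1[cH:7]o[cH:8][cH:5]1>>[C@H:6]1(C(OC)=O)[C@H:8]2[CH:5]=[CH:3][C@H:7](O2)[C@@H:9]1C(=O)c1cc2c(OCC2)cc1`, the forecaster thought that the furan would be a reluctant partner. It reasoned that the furan would give up the stabilisation of its ring on reaction, and that this would raise the barrier.

Read left to right, the step is a Diels-Alder reaction.

Start with what the drawing shows. In the substrate, C6 carries the ester group and C9 carries the ketone, whose aryl ring is fused to a second ring holding an oxygen. In the furan, C7 and C8 are the two carbons next to the ring oxygen. Two bonds form, C6-C8 and C9-C7. In the product that oxygen bridges C7 and C8, a double bond joins C5 and C3, and C6-C9, C8-C5 and C3-C7 have become single bonds.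

The forecaster reasoned that two acceptors at opposite ends of the alkene would lower its lowest empty orbital. It expected electrons to flow fairly easily from the furan for that reason. The forecaster concluded that the barrier would come from the balance between this easy flow and the furan's reluctance.

The forecaster then argued that the two acceptors would be unequal. It reasoned that the ketone would be the stronger electron sink, since donation from the methoxy oxygen should weaken the ester carbonyl. It expected the electron-rich aryl ring to reduce that advantage somewhat. The forecaster concluded that C6 should be the more electrophilic end of the alkene, as the carbon beta to the ketone. It expected C6-C8 to be the tighter contact at the saddle point, with negative charge spreading into the ketone on C9. It expected C9-C7 to be clearly the looser contact. The forecaster assumed that the ester would offer competing stabilisation at the other end, and it reasoned that this would keep the gap between the two lengths in check.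

Now for the calculation.

A neural network potential named OrbMol v2 produced energies and structures. The potential was fitted to ωB97M-V with def2-TZVPD. A small network taught on like steps at the potential's target DFT level corrected both geometries and energies. Barriers count from the isolated molecules, as gas-phase electronic energy.

Energy comes first, since that is what decides whether a step is worth trying. The calculation finds a barrier of 14.7 kcal/mol. The blind forecast of 15.0 kcal/mol for the barrier lies 0.3 kcal/mol over the calculated value. The overall balance of the step is an energy change of -14.5 kcal/mol between the isolated, relaxed molecules of both sides. The path was followed from one initial conformer.

Next come the bonds themselves. Charges and Wiberg bond orders were computed with GFN2-xTB. The two new bonds appear as C6-C8 with a bond order of 0.38 at the saddle and C9-C7 with a bond order of 0.36. The alkene of the substrate appears as C6-C9 with a bond order of 1.39. Around the furan ring the same structure has C8-C5 with a bond order of 1.28, C5-C3 with a bond order of 1.57 and C3-C7 with a bond order of 1.29.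

As for distances, the product has C6-C8 of length 1.56 Å at the product end and C9-C7 measuring 1.57 Å at the path's product end. That leaves C6-C8 measuring 2.08 Å at the transition state, and the guess of 2.08 Å for C6-C8 is exactly the calculated value. The other new bond shows C9-C7 measuring 2.11 Å in the transition structure; the guess of 2.40 Å for C9-C7 is 0.29 Å longer than the calculated value.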